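The structures as drawn are `C[C:4]#[N+:6][CH2-:3].FC(F)[C:7]1=[CH:9]CCCC1>>C[C:4]1=[N:6][CH2:3][C@:7]2(C(F)F)CCCC[C@H:9]12`. In the first molecule, C4 carries a methyl group, N6 stands next to it, and C3 is the methylene end. In the second molecule, C7 carries the difluoromethyl group and C9 carries one hydrogen, and the two share the double bond. That molecule has a six-membered ring. The step drawn here, read from left to right, is a 1,3-dipolar cycloaddition of a nitrile ylide to an alkene. C4-C9 and C3-C7 form, C4-N6 drops from a triple to a double bond, and C9-C7 drops to a single bond. The product has a five-membered ring fused to a six-membered ring.

The forecaster thought of nitrile ylides as among the most reactive dipoles. It expected the bond to C7 to form under pressure from the ring methylenes and the difluoromethyl group because C7 would become a quaternary centre. The barrier should therefore stand somewhat above that of a terminal alkene. The forecaster reasoned that trading a pi bond and the ylide for two sigma bonds and an imine would release energy. It expected the new quaternary centre to return some of that, and it judged the fused product free of serious cost.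

From here on, what follows is electronic energy at ωB97M-V/def2-TZVP on geometries from B3LYP-D3(BJ)/def2-SVP in the gas phase, with each barrier counted from the separated molecules, wherever nothing else is named. The calculation arrives at a barrier that comes to 8.6 kcal/mol above the separated molecules, in electronic energy at ωB97M-V/def2-TZVP//B3LYP-D3(BJ)/def2-SVP in the gas phase. The blind forecast of 11.0 kcal/mol for the barrier in electronic energy above the separated molecules at ωB97M-V/def2-TZVP//B3LYP-D3(BJ)/def2-SVP in the gas phase lies 2.4 kcal/mol over the calculated value.

Zero-point energy comes first, with a barrier that comes to 9.6 kcal/mol above the separated molecules, in electronic energy with zero-point energy at ωB97M-V/def2-TZVP//B3LYP-D3(BJ)/def2-SVP in the gas phase. Enthalpy comes next, with a barrier that comes to 9.2 kcal/mol above the separated molecules, in enthalpy at ωB97M-V/def2-TZVP//B3LYP-D3(BJ)/def2-SVP in the gas phase.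

The free energy of activation is the free energy of the saddle point minus that of the separated molecules, the quantity that enters the rate constant in transition-state theory. The harmonic treatment yields a barrier that comes to 22.1 kcal/mol above the separated molecules, in free energy (harmonic, 1 atm) at ωB97M-V/def2-TZVP//B3LYP-D3(BJ)/def2-SVP in the gas phase. The treatment of low modes brings a barrier that comes to 22.7 kcal/mol above the separated molecules, in free energy (low modes after Grimme, 1 atm) at ωB97M-V/def2-TZVP//B3LYP-D3(BJ)/def2-SVP in the gas phase. A change of standard state leads to a barrier that comes to 20.2 kcal/mol above the separated molecules, in free energy (harmonic, 1 M) at ωB97M-V/def2-TZVP//B3LYP-D3(BJ)/def2-SVP in the gas phase. Both changes applied at once lead to a barrier that comes to 20.8 kcal/mol above the separated molecules, in free energy (low modes after Grimme, 1 M) at ωB97M-V/def2-TZVP//B3LYP-D3(BJ)/def2-SVP in the gas phase.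

The geometries can also stay fixed while the level changes: one set of structures, the saddle point and the minima on both sides as optimised at B3LYP-D3(BJ)/def2-SVP, gives a barrier in electronic energy above the separated molecules in the gas phase of 4.9 kcal/mol at B3LYP-D3(BJ)/def2-SVP, 7.1 kcal/mol at M06-2X/6-311+G(d,p), 5.1 kcal/mol at M06-2X/6-31G(d), 4.1 kcal/mol at PBE0-D3(BJ)/def2-SVP and 8.6 kcal/mol at ωB97M-V/def2-TZVP.

Continuum solvent models come last. The barrier, counted from the separated molecules, rises by 1.4 kcal/mol on the way from the gas phase into a conductor-like polarizable continuum model of acetonitrile, at B3LYP-D3(BJ)/def2-SVP, in electronic energy. The barrier, counted from the separated molecules, moves by 0.8 kcal/mol on the way from the gas phase into a conductor-like polarizable continuum model of toluene, at B3LYP-D3(BJ)/def2-SVP, in electronic energy: the two values count as about the same.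

The step leads on to the product. The step shows a -71.4 kcal/mol reaction energy between the minima at the two ends of the path, in electronic energy at ωB97M-V/def2-TZVP//B3LYP-D3(BJ)/def2-SVP in the gas phase. The two sides show a -76.8 kcal/mol reaction energy between the separate, relaxed molecules of the two sides, in electronic energy at ωB97M-V/def2-TZVP//B3LYP-D3(BJ)/def2-SVP in the gas phase. The blind forecast of -54.0 kcal/mol for the reaction energy in electronic energy between the separate, relaxed molecules of the two sides at ωB97M-V/def2-TZVP//B3LYP-D3(BJ)/def2-SVP in the gas phase lies 22.8 kcal/mol over the calculated value.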